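I start with the drawing: `n1ccc(c2c1cc(Cl)cc2)-n1nnc(c1)C(C)(C)[OH:6].c1[n+:9](ccc(c1)N1CCCC1)[C:7](=O)C(C)C.[O-:2]C(C(C)C)=O>>n1c(C(C)(C)[O:6][C:7](=O)C(C)C)cn(n1)-c1c2c(ncc1)cc(Cl)cc2.[OH:2]C(C(C)C)=O.C1CCCN1c1cc[n:9]cc1`.

I take the substrate. O6 carries H6. O6 sits on a carbon that also holds two methyl groups and a ring. That ring has five atoms, three of them nitrogen. One of those nitrogens bears a quinoline ring system with a chlorine on it.

I take the isobutyryl pyrrolidinopyridinium. C7 carries a doubly bonded oxygen and an isopropyl group, and it is bonded to N9. N9 bears the formal positive charge. That ring has six atoms. A pyrrolidine ring sits on the ring carbon opposite N9.

I take the isobutyrate. O2 bears the formal negative charge.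

Now the bonds. O6-C7 forms and C7-N9 breaks. O6-H6 breaks and H6-O2 forms. In the reactants H6 sits on O6; in the products it sits on O2.

In kind, the step is an acyl transfer from an acyl pyridinium ion to an alcohol, with a carboxylate taking the proton.

That gives me my questions. At the saddle point, how close is O6 to C7, and how firmly does N9 hold C7? Where does H6 stand between O6 and O2? How high does the barrier lie? Where does the step finish?

I hold three pictures side by side: reactant, transition state, product. I begin with C7. The reactant has C7-N9 measuring 1.46 Å at the reactant end of the path. The transition state has a C7-N9 length of 1.55 Å at the saddle point and an O6-C7 distance of 1.89 Å in the transition structure. The product has O6-C7 at 1.36 Å at the product end.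

Now H6. The reactant has an O6-H6 distance of 0.99 Å at the path's reactant end. The transition state has O6-H6 at 1.27 Å at the transition state and an H6-O2 distance of 1.16 Å at the transition state. The product has H6-O2 at 0.98 Å at the path's end.

Distances are one measure. I want a second one. Before I go on, the Wiberg bond orders are those of GFN2-xTB. How far has each bond changed at the saddle point? Around C7 I read O6-C7 with a bond order of 0.40 at the saddle and C7-N9 with a bond order of 0.80. Around H6 I read O6-H6 with a bond order of 0.34 and H6-O2 with a bond order of 0.49.

That is the geometry done. I turn to the energy.

The neural network potential OrbMol v2 provided both geometries and energies. The potential was trained to match ωB97M-V/def2-TZVPD. The electronic energies were corrected by a small network taught on related steps at the potential's target DFT level. Values are gas-phase electronic energy, measured from the minimum at the start of the path; at the reactant end the molecules lie together as a single complex.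

How high is the barrier? The climb comes out as a barrier of 14.1 kcal/mol. Just one starting arrangement and conformer of the partners was followed.

Where does the step finish? The calculation puts it at an energy change of -10.4 kcal/mol, from the first minimum to the last, the products lying together as one complex. Electronic energies hold no zero-point energy, while a hydrogen moves in this step. At the end of this path the pyridine has left the carbon; a shallow tetrahedral adduct on the way is not ruled out at the reference level.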